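Start with the two molecules as drawn, the nitrone `CC[N+:1](=[CH2:5])[O-:3]` and the alkyne `c1coc([C:4]#[CH:9])c1`. What sits on the reacting atoms? On the nitrone, N1 carries an ethyl group and a positive formal charge, O3 on N1 carries the negative one, and C5 is a methylene end double-bonded to N1. On the alkyne, C4 and C9 share the triple bond, C9 bears a single hydrogen, and C4 bears the furan ring, joined at the ring carbon next to the ring oxygen.

What can these two do? Two new bonds form, and a ring of five atoms closes, holding N1, O3, C5, C4 and C9. You only have to decide which end goes to which carbon. On the path called substituted carbon at carbon, C5-C4 and O3-C9 form, and the product is `CC[N:1]1[CH2:5][C:4](c2ccco2)=[CH:9][O:3]1`, with the furan ring on the carbon bonded to C5. On the path called substituted carbon at oxygen, C5-C9 and O3-C4 form, and the product is `CC[N:1]1[CH2:5][CH:9]=[C:4](c2ccco2)[O:3]1`, with the furan ring on the carbon bonded to O3. In both products, C5-N1 drops to a single bond, and C4 and C9 are joined by a double bond.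

From the structures alone, which orientation would you pick? The forecaster mistook the open C5 for the strongly nucleophilic end, which in a nitrone is the oxygen. The forecaster argued that the furan ring would polarise the triple bond and make C9 the open electrophilic site. It reasoned that O3 would then take C4, where the neighbouring ring could support the forming bond. On that basis, the forecaster thought that the rival orientation would suffer from a poorer orbital match. The forecaster expected that the substituted carbon at oxygen path would have the lower barrier by a clear margin.

Unless something else is named, barriers are counted from the separated molecules and given in electronic energy, in the gas phase, at ωB97M-V/def2-TZVP//B3LYP-D3(BJ)/def2-SVP. The blind forecast that the substituted carbon at oxygen path would have the lower barrier does not hold: the barrier in electronic energy above the separated molecules at ωB97M-V/def2-TZVP//B3LYP-D3(BJ)/def2-SVP in the gas phase on the substituted carbon at oxygen path, 13.3 kcal/mol, is higher than that on the substituted carbon at carbon path, 10.9 kcal/mol. As for the size of the margin, the blind forecast of 1.5 kcal/mol for the gap by which the substituted carbon at oxygen path would lie below the other, both barriers taken in electronic energy above the separated molecules at ωB97M-V/def2-TZVP//B3LYP-D3(BJ)/def2-SVP in the gas phase, came out 3.9 kcal/mol too large.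

With both paths on one scale, the barrier in electronic energy above the separated molecules at ωB97M-V/def2-TZVP//B3LYP-D3(BJ)/def2-SVP in the gas phase of the substituted carbon at carbon path lies 2.4 kcal/mol below that of the substituted carbon at oxygen path. The substituted carbon at carbon path is favoured over the substituted carbon at oxygen path, of the paths computed. And what of the two products? The reaction energy in electronic energy between the separate, relaxed molecules of the two sides at ωB97M-V/def2-TZVP//B3LYP-D3(BJ)/def2-SVP in the gas phase on the substituted carbon at oxygen path, -52.9 kcal/mol, and that on the substituted carbon at carbon path, -52.9 kcal/mol, are about the same.

What do the two transition states look like? At both, the reacting atoms form a ring of five atoms. Take the path that joins C5 to C4: the optimised structure has C5-C4 at 2.24 Å and O3-C9 at 2.04 Å at the transition state of the substituted carbon at carbon path. Now the path that joins C5 to C9, which shows C5-C9 at 2.09 Å and O3-C4 at 2.33 Å at the transition state of the substituted carbon at oxygen path.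

How far have the bonds come? Bond orders are Wiberg bond orders in the IAO basis, at B3LYP-D3(BJ)/def2-SVP. The mean share of their change in bond order that the two forming bonds have made at the transition state of the substituted carbon at oxygen path, 30%, and that at the transition state of the substituted carbon at carbon path, 31%, are about the same. The transition state is early in both paths. And how evenly do the two new bonds move on each path? At the transition state of the substituted carbon at carbon path, O3-C9 and C5-C4 are about equally far along. On the other path, C5-C9 is further along than O3-C4 at the transition state of the substituted carbon at oxygen path. One figure sets these side by side: the synchronicity at the transition state of the substituted carbon at oxygen path, 0.70, is smaller than that at the transition state of the substituted carbon at carbon path, 1.00.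

What do the barriers look like with the method that gave the geometries? The barrier in electronic energy above the separated molecules at B3LYP-D3(BJ)/def2-SVP in the gas phase on the substituted carbon at oxygen path, 6.9 kcal/mol, and that on the substituted carbon at carbon path, 5.9 kcal/mol, are about the same.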